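Look at the alkyne `CCOC[C:9]#[CH:5]`: an ethoxymethyl group sits on C9, and the end carbon C5 bears one hydrogen. In the sulfenic acid `C[S:6][OH:2]`, a methyl group sits on S6, with O2 on the sulfur and H2 on O2. The product side holds one molecule, the vinyl sulfoxide `CCOC[C:9](=[CH2:5])[S@@:6](C)=[O:2]`. The step drawn here, read from left to right, is a syn addition of a sulfenic acid to an alkyne over five centres, giving the vinyl sulfoxide.

Two bonds are new on the product side, C5-H2 and C9-S6, and O2-H2 is gone. C5-H2 gives the end carbon its second hydrogen, making a methylene end. C9-S6 stands at the carbon that bears the ethoxymethyl group. The triple bond C5-C9 of the alkyne is drawn as a double bond in the product. Sulfur and oxygen, joined by a single bond in the acid, are joined by a double bond in the sulfoxide, and S6 is drawn there with a defined configuration.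

For both reaction energies the reactant side's energy is taken off the product side's: a difference between the separate, relaxed molecules of the two sides; the geometries, the harmonic frequencies and the energies all come from one level, B3LYP-D3(BJ)/def2-SVP in the gas phase; throughout this class two molecules become one. In electronic energy the reaction energy is -29.7 kcal/mol, with zero-point energy -26.7 kcal/mol: this step's correction comes to +3.0 kcal/mol. Joining two molecules into one turns part of their free motion into vibrations; each vibration holds zero-point energy even at absolute zero, and the product side carries more of that energy. Leaving the class aside and counting all 22,029 computed steps in which two molecules become one, none larger than 28 non-hydrogen atoms, the corrections centre on a median of +4.5 kcal/mol, with four in five between +3.4 kcal/mol and +5.6 kcal/mol; a step of an unknown class can go by this: add 4.5 kcal/mol to its electronic reaction energy, give or take 1.1 kcal/mol. That margin comes from the classes counted, most of them cycloadditions, and holds less often outside them. Among 289 counted steps of this class the median correction is +2.9 kcal/mol; +2.7 kcal/mol to +3.1 kcal/mol holds four in five; this step's own correction lies inside that range. The class's rule gives a further step's reaction energy with zero-point energy as its electronic reaction energy plus 2.9 kcal/mol, give or take 0.2 kcal/mol (how far that range reaches from its median); the two margins come from how far the corrections scatter; the error of the level itself is in neither. Here the rule by the count of molecules yields -25.2 kcal/mol and the calculation -26.7 kcal/mol: a gap of 1.5 kcal/mol, outside that rule's margin of 1.1 kcal/mol. The class's rule yields -29.7 kcal/mol plus 2.9 kcal/mol, that is -26.8 kcal/mol, and leaves 0.1 kcal/mol to the computed -26.7 kcal/mol: inside the class's margin of 0.2 kcal/mol; the nearer estimate is the class's.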